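`COC[C:9]#[CH:6].C[S:5][OH:1]`

How does H1 get from O1 over to C9 in this reaction, and how high is the climb on the way?

Good question, and the place to begin is with the bonds. Two bonds have to be made, C9-H1 and C6-S5, and one has to be broken, O1-H1. Let us take it slowly and put the structures down, one atom at a time. The reaction as drawn is `COC[C:9]#[CH:6].C[S:5][OH:1]>>COC/[CH:9]=[CH:6]/[S@@:5](C)=[O:1]`. On the left stand two molecules. One is `[CH:6]#[C:9]COC`, whose chain ends in the triple bond between C9 and C6; C6 carries a hydrogen of its own, and C9 carries the methylene group that leads to the ether oxygen. The other is `C[S:5][OH:1]`, in which S5 holds a methyl group and O1, and O1 holds H1. On the right stands `COC/[CH:9]=[CH:6]/[S@@:5](C)=[O:1]`. There C9 and C6 are joined by a double bond, C6 is bonded to S5, the former H1 is bonded to C9, and O1 has stayed on S5, now drawn with a double bond. The ether end of the chain, the methyl group on S5 and the hydrogen on C6 are the same on both sides. The atoms to follow are therefore O1, H1, C9, C6 and S5.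

As drawn, from left to right, this step is a syn addition of a sulfenic acid to an alkyne over five centres, giving the vinyl sulfoxide.

Before we walk along the path, two conventions. Unless the sentence names something else, read every energy as electronic energy at B3LYP-D3(BJ)/def2-SVP in the gas phase and every barrier as measured from the complex of the two partners. By bond order is meant the Wiberg bond order in the IAO basis.

Now to the path itself. Watch H1 with its two neighbours O1 and C9, and watch the pair C6 and S5. 2% into the stretch of the path in which the bonds change, the electronic energy at B3LYP-D3(BJ)/def2-SVP in the gas phase stands at 7.9 kcal/mol above the complex of the two partners; C9-H1 is 1.99 Å long (bond order 0.06), C6-S5 is 2.87 Å long (0.07), O1-H1 is 0.99 Å long (0.80).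

Next comes your climb. Where on this stretch does the transition state lie? The transition state is reached at 51% of the stretch of the path in which the bonds change. For that saddle point the calculation gives a barrier that comes to 16.8 kcal/mol above the complex of the two partners, in electronic energy at B3LYP-D3(BJ)/def2-SVP in the gas phase. Beside it stands a barrier that comes to 18.8 kcal/mol above the complex of the two partners, in electronic energy at ωB97M-V/def2-TZVP//B3LYP-D3(BJ)/def2-SVP in the gas phase.

Which of the two new bonds has come further there, C9-H1 or C6-S5? At the transition state, C9-H1 is less advanced than C6-S5. And what about H1 itself: do O1-H1 and C9-H1 change together or one after the other? Along the path O1-H1 and C9-H1 change together. Where along the stretch does C6-S5 reach the midpoint of its change? C6-S5 reaches half of its change at 52% of the stretch of the path in which the bonds change. How far have the bond changes come overall at the transition state? Judged by how far the bond changes have come at the transition state, 39% on average (under 40% early, over 60% late), the transition state is early; the per cent of the stretch says where it lies on the way, which is another measure. The path runs in one stage.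

Now go on past the transition state and return to the same atoms, H1 between O1 and C9, and C6 beside S5. 97% into the stretch of the path in which the bonds change, the electronic energy at B3LYP-D3(BJ)/def2-SVP in the gas phase stands at 9.6 kcal/mol below the complex of the two partners; C9-H1 is 1.11 Å long (bond order 0.86), C6-S5 is 1.87 Å long (0.83), O1-H1 is 1.90 Å long (0.06). From the point at 97% of that stretch the energy has 8.3 kcal/mol yet to fall to the minimum at the product end of the path. The step has a -17.9 kcal/mol reaction energy between the minima at the two ends of the path, in electronic energy at B3LYP-D3(BJ)/def2-SVP in the gas phase. Oxidised sulfur needs a larger basis than def2-SVP. This step's reaction energy is better taken from ωB97M-V/def2-TZVP, which on the same geometries gives -26.4 kcal/mol.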